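`COc1cccc([C:7]2=[CH:9][C:8](=[O:2])[C:5](=[O:6])[O:3]2)c1`

Start with C5 in the drawing. It carries the carbonyl oxygen O6, and its ring neighbours are O3 and C8. C8 carries a carbonyl oxygen of its own, O2. O3 also binds C7, which bears the methoxyphenyl ring, and C9, a ring carbon with one hydrogen, links C7 to C8. Here is the step: `COc1cccc([C:7]2=[CH:9][C:8](=[O:2])[C:5](=[O:6])[O:3]2)c1>>COc1cccc([C:7]([CH:9]=[C:8]=[O:2])=[O:3])c1.[C-:5]#[O+:6]`.

The step drawn here, read from left to right, is a loss of carbon monoxide from a furan-2,3-dione to an alpha-oxoketene.

What has to change? O3-C5 breaks and C5-C8 breaks, so C5 leaves with O6. In the organic fragment, O3-C7 rises to a double bond, C8-C9 rises to a double bond and C9-C7 drops to a single bond; in the departing carbon monoxide, C5-O6 rises to a triple bond.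

How high should this barrier be? The forecaster reasoned that the bonds at C5 should be weak and polarized. It argued that the strong bond of carbon monoxide and the conjugation of the aryl ring should stabilize the product side. The methoxy group was expected to lower the barrier. And the end of the step? The forecaster reasoned that the triple bond of carbon monoxide should roughly balance the two sigma bonds lost and the change of a stable lactone into a reactive ketene. It expected the products to lie above the reactant.

Now, what does the calculation say? The level is ωB97M-V/def2-TZVP//B3LYP-D3(BJ)/def2-SVP in the gas phase and the energies are given in electronic energy, unless something else is named; a barrier is counted from the reactant at its lowest located minimum. The climb to the saddle point comes out as a 28.2 kcal/mol barrier in electronic energy above the reactant at its lowest located minimum at ωB97M-V/def2-TZVP//B3LYP-D3(BJ)/def2-SVP in the gas phase. The blind forecast of 31.0 kcal/mol for the barrier in electronic energy above the reactant at its lowest located minimum at ωB97M-V/def2-TZVP//B3LYP-D3(BJ)/def2-SVP in the gas phase was 2.8 kcal/mol too high.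

What happens when you change the kind of energy? Next comes a 25.4 kcal/mol barrier in electronic energy with zero-point energy above the reactant at its lowest located minimum at ωB97M-V/def2-TZVP//B3LYP-D3(BJ)/def2-SVP in the gas phase. Enthalpy gives a 26.1 kcal/mol barrier in enthalpy above the reactant at its lowest located minimum at ωB97M-V/def2-TZVP//B3LYP-D3(BJ)/def2-SVP in the gas phase. The harmonic free energy gives a 23.9 kcal/mol barrier in free energy (harmonic, 1 atm) above the reactant at its lowest located minimum at ωB97M-V/def2-TZVP//B3LYP-D3(BJ)/def2-SVP in the gas phase, and the low-mode treatment gives a 24.4 kcal/mol barrier in free energy (low modes after Grimme, 1 atm) above the reactant at its lowest located minimum at ωB97M-V/def2-TZVP//B3LYP-D3(BJ)/def2-SVP in the gas phase. The standard state of a free energy for a dissolved species is the fixed concentration to which that species is referred. On that reference you find a 23.9 kcal/mol barrier in free energy (harmonic, 1 M) above the reactant at its lowest located minimum at ωB97M-V/def2-TZVP//B3LYP-D3(BJ)/def2-SVP in the gas phase, and with the low-mode treatment you find a 24.4 kcal/mol barrier in free energy (low modes after Grimme, 1 M) above the reactant at its lowest located minimum at ωB97M-V/def2-TZVP//B3LYP-D3(BJ)/def2-SVP in the gas phase.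

And if you keep the geometries and change the level? The barrier in electronic energy above the reactant at its lowest located minimum in the gas phase, always with the saddle point and the minima on both sides as optimised at B3LYP-D3(BJ)/def2-SVP, comes to 28.5 kcal/mol at B3LYP-D3(BJ)/def2-SVP, 27.6 kcal/mol at B3LYP-D3(BJ)/6-31G(d), 28.4 kcal/mol at M06-2X/6-311+G(d,p) and 28.2 kcal/mol at ωB97M-V/def2-TZVP. Set against the level of the geometries, in electronic energy in the gas phase, the change from B3LYP-D3(BJ)/def2-SVP to B3LYP-D3(BJ)/6-31G(d)//B3LYP-D3(BJ)/def2-SVP moves the barrier, counted from the reactant at its lowest located minimum, by 0.9 kcal/mol, which counts as about the same. For the other functional, in electronic energy in the gas phase, the change from B3LYP-D3(BJ)/def2-SVP to M06-2X/6-311+G(d,p)//B3LYP-D3(BJ)/def2-SVP moves the barrier, counted from the reactant at its lowest located minimum, by 0.1 kcal/mol, which counts as about the same.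

What about a continuum around the molecule? Going from the gas phase to a conductor-like polarizable continuum model of toluene at B3LYP-D3(BJ)/def2-SVP, in electronic energy, raises the barrier, counted from the reactant at its lowest located minimum, by 1.8 kcal/mol, and going from the gas phase to the SMD (solvation model based on density) continuum model of toluene at B3LYP-D3(BJ)/def2-SVP, in electronic energy, raises the barrier, counted from the reactant at its lowest located minimum, by 3.0 kcal/mol. Likewise, going from the gas phase to a conductor-like polarizable continuum model of acetonitrile at B3LYP-D3(BJ)/def2-SVP, in electronic energy, raises the barrier, counted from the reactant at its lowest located minimum, by 3.4 kcal/mol, and going from the gas phase to the SMD (solvation model based on density) continuum model of acetonitrile at B3LYP-D3(BJ)/def2-SVP, in electronic energy, raises the barrier, counted from the reactant at its lowest located minimum, by 4.6 kcal/mol.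

Where does the step lead? The path has a 12.3 kcal/mol reaction energy in electronic energy between the minima at the two ends of the path at ωB97M-V/def2-TZVP//B3LYP-D3(BJ)/def2-SVP in the gas phase. The geometry's level has a 19.2 kcal/mol reaction energy in electronic energy between the minima at the two ends of the path at B3LYP-D3(BJ)/def2-SVP in the gas phase. The separated products have a 14.2 kcal/mol reaction energy in electronic energy between the separate, relaxed molecules of the two sides at ωB97M-V/def2-TZVP//B3LYP-D3(BJ)/def2-SVP in the gas phase. The blind forecast of 8.0 kcal/mol for the reaction energy in electronic energy between the separate, relaxed molecules of the two sides at ωB97M-V/def2-TZVP//B3LYP-D3(BJ)/def2-SVP in the gas phase was 6.2 kcal/mol too low.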